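Which bonds change in the step `C[S@@+:2]([CH2-:4])[CH2:9][CH2:1]c1ccc(C(F)(F)F)cc1>>C[S:2][CH3:4].FC(F)(F)c1ccc([CH:1]=[CH2:9])cc1`, and what is its barrier?

H1-C4 forms, while H1-C1 and C9-S2 break.

The step drawn here, read from left to right, is an alpha',beta elimination of a free sulfonium ylide over five centres, the ylide carbon taking the beta hydrogen, giving an alkene and a sulfide.

The reactant is one neutral molecule with a formal positive charge on S2 and a formal negative charge on C4. S2 carries three carbon substituents: a methyl group, the methylene carbon C4 and the methylene carbon C9. C4 has two hydrogens and is bonded to S2 alone among the heavy atoms. C9 also has two hydrogens and links S2 to C1. C1 is a second methylene carbon in the chain: one of its two hydrogens is H1, and it carries a benzene ring with a trifluoromethyl group in the para position. Counted from S2, C9 is the alpha carbon, C1 is the beta carbon that carries H1, and C4 is the alpha' carbon. Read along the chain, the five centres are C4, S2, C9, C1 and H1, and H1-C4 joins the two ends of that chain. C1-C9, a single bond on the left of the arrow, rises to a double bond on the right. Two neutral molecules stand on the right. In the sulfide, S2 carries two methyl groups, and C4, with the former H1 on it, is one of them. In the alkene, C1 bears the ring and one hydrogen, and C9 bears two hydrogens.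

Both barriers start from the reactant at its lowest located minimum; B3LYP-D3(BJ)/def2-SVP is the level of geometries, harmonic frequencies and energies alike; the gas is ideal, 1 atm, 298.15 K; in this class one molecule passes through the saddle point.

To reach a free energy of activation the electronic barrier is corrected for zero-point energy, for thermal enthalpy and, through minus the temperature times its change, for entropy.

This step's barrier is 8.9 kcal/mol in electronic energy and 7.2 kcal/mol in free energy: a correction of -1.7 kcal/mol.

Counted over 62 of the class's steps, the correction has a median of -1.9 kcal/mol; the middle four fifths reach from -2.4 kcal/mol to -1.3 kcal/mol; the step told here lies inside that range.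

The class's lesson for a further step: electronic barrier less 1.9 kcal/mol for the barrier in free energy; a margin of 0.6 kcal/mol covered at least four in five counted steps.

Applied here the rule yields 7.0 kcal/mol, the calculation 7.2 kcal/mol; that leaves 0.2 kcal/mol, which is inside the margin. With the geometries unchanged, a better level, ωB97M-V/def2-TZVP, gives this step an electronic barrier of 16.4 kcal/mol.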